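At the reactant end of the path stands the bicyclic `CC(C)C[C@@H]1C[C@H:1]2[N:9]=[N:3][C@@H:2]1[CH:5]=[N:4]2`. Its two bridgehead carbons, C1 and C2, each carry one hydrogen and are linked by three bridges of two atoms each. One bridge is the nitrogen pair N3 and N9, joined by a double bond, with N9 on C1 and N3 on C2. Another runs from C2 through C5 and N4 to C1, with a double bond between C5 and N4. The remaining bridge is all carbon: a methylene group on C1 and, on C2, a ring carbon bearing the isobutyl group. Any two of the bridges make up a six-membered ring.

The product end holds `CC(C)C[C@@H]1C[CH:1]=[N:4][CH:5]=[CH:2]1` and `[N:3]#[N:9]`. The nitrogen bridge has left as a molecule of its own, and what stays behind is a single six-membered ring of five carbons and one nitrogen, with the isobutyl group still in place. Reading the two ends against each other gives the bonds that change. C2-N3 and N9-C1 break. C2-C5 rises to a double bond, C1-N4 rises to a double bond, N4-C5 drops to a single bond, and N3-N9 rises to a triple bond. The methylene group and the carbon bearing the isobutyl group take part in none of these changes.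

Three things are open. How high is the barrier between the two ends? Where on the path does the transition state lie? And do C2-N3 and N9-C1 change together, or one after the other?

The answers need a common footing. Energies are given in electronic energy at B3LYP-D3(BJ)/def2-SVP in the gas phase, unless something else is named, and a barrier is counted from the minimum at the reactant end of the path. For the progress of each bond, the bond orders are of Wiberg's kind, in the IAO basis.

The path itself comes next. Is there an intermediate between the two ends? The path has a single stage. The saddle point of this path is the place to look at now. The transition state comes at 27% of the stretch of the path in which the bonds change, and judged by how far the bond changes have come, the transition state is early. The climb to this point comes out as a 7.9 kcal/mol barrier in electronic energy above the minimum at the reactant end of the path at B3LYP-D3(BJ)/def2-SVP in the gas phase. Beside it stands an 11.4 kcal/mol barrier in electronic energy above the minimum at the reactant end of the path at ωB97M-V/def2-TZVP//B3LYP-D3(BJ)/def2-SVP in the gas phase.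

How do the two bonds to the departing nitrogen pair stand against each other at this saddle point? At the transition state, C2-N3 and N9-C1 are about equally far along. On the same stretch, C2-N3 is half changed at 33% of the stretch of the path in which the bonds change, and N9-C1 is half changed at 35% of that stretch.

The two carbon-nitrogen bonds to the departing pair remain the thing to watch on the way down from the saddle point. 49% into the stretch of the path in which the bonds change, the electronic energy at B3LYP-D3(BJ)/def2-SVP in the gas phase stands at 1.0 kcal/mol above the minimum at the reactant end of the path; C2-N3 is 2.08 Å long (bond order 0.27), N9-C1 is 2.03 Å long (0.28). The next place to look at lies close to the product end of the stretch, where the six-membered ring and the nitrogen molecule are the two species in view. 98% into that stretch the energy stands at -20.2 kcal/mol; C2-N3 is 2.52 Å long (bond order 0.05), N9-C1 is 2.51 Å long (0.05).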